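Which bonds change in this step, and what does the calculation say about it?

Begin with the groups that sit on the reacting atoms in the drawing: `C[N+:2](C)([CH2:3][CH:4]=[CH2:5])[O-:1]>>C[N:2](C)[O:1][CH2:5][CH:4]=[CH2:3]`.

The step drawn here, read from left to right, is a [2,3]-Meisenheimer rearrangement of an allylic amine oxide.

The reactant is the amine oxide of allyldimethylamine. N2 bears two methyl groups and a formal positive charge, and O1, bonded to N2, bears a formal negative charge. The remaining group on N2 is the allyl chain, attached through the methylene carbon C3. C3 is bonded to C4, and C4 is double-bonded to C5, the methylene end of the chain. Neither C3 nor C5 carries a substituent other than hydrogen. The product is the allyl ether of dimethylhydroxylamine, with no formal charges. O1 stands between N2 and C5 in it, and the allyl chain is attached through C5. The new bond is C5-O1, and C3-N2 breaks. Along the chain, C4-C3 rises to a double bond and C5-C4 drops to a single bond.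

In this class one molecule becomes another; both reaction energies are taken between the reactant and the product, each at its lowest located minimum, the reactant side's energy being taken off the product side's; geometries, harmonic frequencies and energies are all computed at B3LYP-D3(BJ)/def2-SVP in the gas phase.

The electronic reaction energy of this step, -15.4 kcal/mol, becomes -15.9 kcal/mol with zero-point energy: the correction amounts to -0.5 kcal/mol.

With the count of molecules unchanged no vibration is won from free motion or lost to it; each vibration holds zero-point energy even at absolute zero, and the correction comes from how stiff the vibrations are on either side.

Class aside, over 14,077 computed steps in which one molecule becomes another, none larger than 26 non-hydrogen atoms, the corrections centre on a median of 0.0 kcal/mol, with four in five between -0.9 kcal/mol and +1.8 kcal/mol; so a step of no known class is estimated by its electronic reaction energy unchanged, with 1.8 kcal/mol as the margin.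

For the 33 steps counted in this class alone the correction has a median of -0.7 kcal/mol and spans -1.0 kcal/mol to -0.1 kcal/mol in four cases of five; this step lies inside that range.

With the class known, take 0.7 kcal/mol off a further step's electronic reaction energy to get the one with zero-point energy, with a margin of 0.6 kcal/mol, that range's farthest reach from its median; the two margins come from how far the corrections scatter; the error of the level itself is in neither.

This step by the coarser rule: -15.4 kcal/mol unchanged, against -15.9 kcal/mol from the calculation, a gap of 0.5 kcal/mol, inside that rule's margin of 1.8 kcal/mol.

With the class's median instead, -15.4 kcal/mol less 0.7 kcal/mol makes -16.1 kcal/mol, 0.2 kcal/mol away from the computed -15.9 kcal/mol, inside the class's margin of 0.6 kcal/mol; the nearer estimate is the class's.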